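What sits on the reacting atoms of `C[C:9](=O)[O:7]/[CH:6]=[N:8]/c1ccc([N+](=O)[O-])cc1>>C[C:9](=O)[N:8](c1ccc([N+](=O)[O-])cc1)[CH:6]=[O:7]`? C9 is the carbonyl carbon of an acetyl group and is bonded to O7. O7 is bonded to C6, a carbon with one hydrogen and a double bond to N8. N8 carries a benzene ring with a nitro group at the opposite ring position.

The step drawn here, read from left to right, is a Mumm rearrangement.

Which bonds have to change? N8-C9 forms and O7-C9 breaks. C6-O7 rises to a double bond, and C6-N8 drops to a single bond.

What could be said from the drawing alone? One would expect the nitrogen lone pair to attack the acetyl carbonyl carbon while the bond from C9 to O7 stretches. The forecaster judged this approach geometrically demanding. The forecaster reasoned that the nitro-bearing ring would weaken N8 as a nucleophile and raise the barrier somewhat. The forecaster argued that the same ring would also stabilize the negative charge developing as that bond breaks.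

And the energy of the whole change? The forecaster reasoned that an ester carbonyl and an imine would be traded for two amide-type carbonyls on one nitrogen. That exchange should be clearly downhill. The forecaster thought the aryl ring and the three substituents on N8 would temper the gain a little.

How high is the barrier, then, and counted from what? Here barriers are counted from the reactant at its lowest located minimum; unless something else is named they are given in electronic energy, in the gas phase, at ωB97M-V/def2-TZVP//B3LYP-D3(BJ)/def2-SVP. The computed saddle point stands at a barrier of 25.3 kcal/mol in electronic energy above the reactant at its lowest located minimum at ωB97M-V/def2-TZVP//B3LYP-D3(BJ)/def2-SVP in the gas phase.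

The blind forecast of 33.0 kcal/mol for the barrier in electronic energy above the reactant at its lowest located minimum at ωB97M-V/def2-TZVP//B3LYP-D3(BJ)/def2-SVP in the gas phase was 7.7 kcal/mol too high.

But is that bare electronic number the one to quote? With zero-point energy included, the saddle point stands at a barrier of 24.4 kcal/mol in electronic energy with zero-point energy above the reactant at its lowest located minimum at ωB97M-V/def2-TZVP//B3LYP-D3(BJ)/def2-SVP in the gas phase. Enthalpy brings a barrier of 24.1 kcal/mol in enthalpy above the reactant at its lowest located minimum at ωB97M-V/def2-TZVP//B3LYP-D3(BJ)/def2-SVP in the gas phase. The same step can be checked at the geometry level: going from electronic energy to enthalpy at B3LYP-D3(BJ)/def2-SVP in the gas phase lowers the barrier, counted from the reactant at its lowest located minimum, by 1.2 kcal/mol.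

What about free energy? The harmonic treatment yields a barrier of 25.1 kcal/mol in free energy (harmonic, 1 atm) above the reactant at its lowest located minimum at ωB97M-V/def2-TZVP//B3LYP-D3(BJ)/def2-SVP in the gas phase. The treatment of low modes after Grimme gives each vibration an entropy between that of a harmonic oscillator and that of a free rotor, closer to the rotor the softer the vibration, and it keeps zero-point energy and enthalpy harmonic. That treatment yields a barrier of 24.9 kcal/mol in free energy (low modes after Grimme, 1 atm) above the reactant at its lowest located minimum at ωB97M-V/def2-TZVP//B3LYP-D3(BJ)/def2-SVP in the gas phase.

Does the standard state matter? On the molar standard state the harmonic treatment has a barrier of 25.1 kcal/mol in free energy (harmonic, 1 M) above the reactant at its lowest located minimum at ωB97M-V/def2-TZVP//B3LYP-D3(BJ)/def2-SVP in the gas phase. With the low modes after Grimme, the molar figure is a barrier of 24.9 kcal/mol in free energy (low modes after Grimme, 1 M) above the reactant at its lowest located minimum at ωB97M-V/def2-TZVP//B3LYP-D3(BJ)/def2-SVP in the gas phase.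

One question remains on the count: where is its zero? The minimum at the reactant end of the path is a starting point of its own. Counted from there, the step has a barrier of 20.6 kcal/mol in electronic energy above the minimum at the reactant end of the path at ωB97M-V/def2-TZVP//B3LYP-D3(BJ)/def2-SVP in the gas phase.

Where does the step lead? The path ends with a -13.3 kcal/mol reaction energy in electronic energy between the minima at the two ends of the path at ωB97M-V/def2-TZVP//B3LYP-D3(BJ)/def2-SVP in the gas phase. The geometry level has a -14.7 kcal/mol reaction energy in electronic energy between the minima at the two ends of the path at B3LYP-D3(BJ)/def2-SVP in the gas phase. The separate molecules come to a -9.8 kcal/mol reaction energy in electronic energy between the separate, relaxed molecules of the two sides at ωB97M-V/def2-TZVP//B3LYP-D3(BJ)/def2-SVP in the gas phase.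

The blind forecast of -14.0 kcal/mol for the reaction energy in electronic energy between the separate, relaxed molecules of the two sides at ωB97M-V/def2-TZVP//B3LYP-D3(BJ)/def2-SVP in the gas phase was 4.2 kcal/mol too low.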